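The forecaster could see the structures of the two molecules and the bonds that change, and it could see no number from the calculation: no energy, no distance, no orbital level. The reaction in front of it is `O=[N+]([O-])/[CH:9]=[CH:4]/[CH:8]=[CH2:7].CO/[CH:6]=[CH:3]/C=O>>CO[C@H:6]1[C@H:9]([N+](=O)[O-])[CH:4]=[CH:8][CH2:7][C@@H:3]1C=O`.

The step drawn here, read from left to right, is a Diels-Alder reaction.

Partner A is `[CH2:7]=[CH:8]/[CH:4]=[CH:9]/[N+](=O)[O-]`, which bears C4, C7, C8 and C9, and partner B is `CO/[CH:6]=[CH:3]/C=O`, which bears C3 and C6. Partner A carries a nitro group on C9, and its chain runs from C9 through C4 and C8 to a methylene end at C7. Partner B carries a methoxy group on C6 and a formyl group on C3.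

Which bonds have to change? Two bonds form, C7-C3 and C9-C6, and they close a ring of six carbon atoms. C8-C4 rises to a double bond, while C7-C8, C4-C9 and C3-C6 each drop to a single bond. The transition state in question is endo, with the formyl group s-cis to the C3-C6 double bond.

What would somebody expect from these structures alone? The forecaster reasoned that the nitro group would make partner A electron-poor. It expected the main orbital interaction to join the filled orbital of partner B to the empty orbital of partner A. The methoxy group should raise that filled orbital and concentrate it on C3. On partner A the empty orbital should be largest at C7. The forecaster concluded that C7-C3 would form well ahead of C9-C6, and that the C9-C6 distance would stay stretched at the saddle point. It expected the average of the two bonds to stand central, midway between reactants and product. For the barrier, the forecaster reasoned that this pairing would be reasonably activated, and that bringing two molecules into one transition state would add an entropy cost to the free energy.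

Now the calculation, and the question of how many stages the path has. The path has a single stage.

How high is the climb? The setting, unless another is named: free energy (low modes after Grimme, 1 atm), ωB97M-V/def2-TZVP//B3LYP-D3(BJ)/def2-SVP, the gas phase, with a barrier measured from the separated molecules. For this step the calculation arrives at a 36.9 kcal/mol barrier in free energy (low modes after Grimme, 1 atm) above the separated molecules at ωB97M-V/def2-TZVP//B3LYP-D3(BJ)/def2-SVP in the gas phase. The blind forecast of 26.0 kcal/mol for the barrier in free energy (low modes after Grimme, 1 atm) above the separated molecules at ωB97M-V/def2-TZVP//B3LYP-D3(BJ)/def2-SVP in the gas phase was 10.9 kcal/mol too low. Over the whole step the balance is a reaction energy that comes to -18.9 kcal/mol in free energy (low modes after Grimme, 1 atm) between the separate, relaxed molecules of the two sides at ωB97M-V/def2-TZVP//B3LYP-D3(BJ)/def2-SVP in the gas phase.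

What distances does the saddle point have? The optimised structure has C7-C3 measuring 2.09 Å at the transition state. The forecast of 2.05 Å for C7-C3 was 0.04 Å too short, which counts as a hit. The other new bond shows C9-C6 measuring 2.36 Å. The forecast of 2.45 Å for C9-C6 was 0.09 Å too long, which counts as a hit. The finished ring has C7-C3 measuring 1.53 Å at the product end of the path and C9-C6 measuring 1.55 Å.

Where do the frontier orbitals of the separate molecules lie? Partner A has the HOMO of partner A at -7.6 eV at B3LYP-D3(BJ)/def2-SVP and the LUMO of partner A at -2.9 eV at B3LYP-D3(BJ)/def2-SVP. Partner B has the HOMO of partner B at -6.7 eV at B3LYP-D3(BJ)/def2-SVP and the LUMO of partner B at -1.4 eV at B3LYP-D3(BJ)/def2-SVP. Between the two partners, the gap from the HOMO of partner A to the LUMO of partner B at B3LYP-D3(BJ)/def2-SVP, 6.1 eV, is larger than the gap from the HOMO of partner B to the LUMO of partner A at B3LYP-D3(BJ)/def2-SVP, 3.8 eV.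

Has charge moved between the partners at the saddle point? The charges are IAO charges and the bond orders are of Wiberg's kind, in the IAO basis, at B3LYP-D3(BJ)/def2-SVP. In the computed structure, partner B has given up 0.12 e of charge at the transition state, and partner A has taken up 0.12 e of charge at the transition state.

What has happened to the bonds of the two starting molecules? Along the chain of partner A the structure shows C7-C8 with a bond order of 1.38 at the transition state, C8-C4 with a bond order of 1.45 and C4-C9 with a bond order of 1.40. The double bond of partner B appears as C3-C6 with a bond order of 1.31.

Last comes the position of the transition state along the path. The new bonds stand at C7-C3 with a bond order of 0.45 and C9-C6 with a bond order of 0.30. C7-C3 has covered 45% of the way to its product bond order, and C9-C6 has covered 31% of the way to its product bond order. On average the two forming bonds stand at 38% of their change in bond order. The blind forecast that the transition state would be central does not hold: the transition state is early.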